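Groups at the reacting atoms, as drawn in `COC(=O)C[C@H:9](C)[C:2](=O)[CH:1]=[N+:8]=[N-:4]>>COC(=O)C[C@H:9](C)[CH:1]=[C:2]=O.[N:8]#[N:4]`. C2 is a ketone carbon with a neighbour on each side. On one side stands C1, a diazo carbon with one hydrogen, joined to N8, which carries the formal plus charge, while the end atom N4 carries the formal minus charge. On the other side stands C9, a stereocentre holding a hydrogen, a methyl group and a methylene that leads on to the methyl ester. The step drawn here, read from left to right, is a Wolff rearrangement. C1-N8 breaks, and N8 and N4 leave as dinitrogen, `[N:8]#[N:4]`, their bond N8-N4 drawn double in the reactant and triple here. C9-C2 breaks and C9-C1 forms. New in the ketene `COC(=O)C[C@H:9](C)[CH:1]=[C:2]=O` is the double bond C2-C1: C1 now bears C9 and its hydrogen, and C2 bears the oxygen and C1 alone. Electronic energies in the gas phase, barriers from the reactant at its lowest located minimum; both levels on geometries from B3LYP-D3(BJ)/def2-SVP. At M06-2X/def2-TZVP this step's barrier is 40.2 kcal/mol, at ωB97M-V/def2-TZVP 36.3 kcal/mol: a move by -3.9 kcal/mol. For that change the class's median is -4.0 kcal/mol over 107 steps computed alike; eight of ten lie between -4.3 kcal/mol and -3.7 kcal/mol; this step lies inside that span. In eight of ten or more of these steps the class's median, added to the barrier at M06-2X/def2-TZVP, gave the barrier at ωB97M-V/def2-TZVP to within 0.3 kcal/mol: on a next step of the class computed alike allow for that much. If nothing is added, this step's barrier at M06-2X/def2-TZVP is 3.9 kcal/mol off the one at ωB97M-V/def2-TZVP; once the median is added the distance is 0.1 kcal/mol (the sum: 36.2 kcal/mol): within the allowance. The 107 steps counted include this step.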